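`C[C@@H:9]1[CH2:8][O:6][C:4]1=O`

C9-C8 and O6-C4 are the two bonds that have to break in `C[C@@H:9]1[CH2:8][O:6][C:4]1=O`. The molecule is a four-membered ring of C4, O6, C8 and C9, with a carbonyl oxygen outside the ring on C4 and a methyl group on C9. Both of these substituents stay where they are. Once both ring bonds are gone, two fragments remain. C9 and C4 stay joined, and C9-C4 rises to a double bond. C8 and O6 also stay joined, and C8-O6 rises to a double bond. No bond forms between atoms that were apart in the reactant. The whole change reads `C[C@@H:9]1[CH2:8][O:6][C:4]1=O>>C[CH:9]=[C:4]=O.[CH2:8]=[O:6]`, and the products are `C[CH:9]=[C:4]=O` and `C=O`. C9 is a stereocentre in the reactant, and in `CC=C=O` it is a doubly bonded carbon.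

The saddle point of this step and the minima on both sides were optimised at B3LYP-D3(BJ)/def2-SVP. Each of the other levels is a single point on those geometries. Three questions are open. How high is the saddle point above the reactant at the geometry's own level? What does each of the other levels give for the same saddle point? How far does each of those numbers lie from the first?

Unless something else is named, an energy here is an electronic energy at B3LYP-D3(BJ)/def2-SVP in the gas phase, and a barrier is counted from the reactant at its lowest located minimum. For the opening of the ring, the calculation finds a barrier of 56.5 kcal/mol in electronic energy above the reactant at its lowest located minimum at B3LYP-D3(BJ)/def2-SVP in the gas phase. The first single point on these geometries yields a barrier of 60.9 kcal/mol in electronic energy above the reactant at its lowest located minimum at M06-2X/6-311+G(d,p)//B3LYP-D3(BJ)/def2-SVP in the gas phase. The second brings a barrier of 60.7 kcal/mol in electronic energy above the reactant at its lowest located minimum at ωB97M-V/def2-TZVP//B3LYP-D3(BJ)/def2-SVP in the gas phase. The third, from the same family of names as the second, comes out with a barrier of 62.1 kcal/mol in electronic energy above the reactant at its lowest located minimum at ωB97X-D/def2-TZVP//B3LYP-D3(BJ)/def2-SVP in the gas phase.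

What separates the two ends of the step? The products `CC=C=O` and `C=O`, set against `C[C@@H]1COC1=O`, carry a 37.7 kcal/mol reaction energy in electronic energy between the separate, relaxed molecules of the two sides at B3LYP-D3(BJ)/def2-SVP in the gas phase. The first single point assigns the same change a 37.2 kcal/mol reaction energy in electronic energy between the separate, relaxed molecules of the two sides at M06-2X/6-311+G(d,p)//B3LYP-D3(BJ)/def2-SVP in the gas phase. The second assigns it a 38.5 kcal/mol reaction energy in electronic energy between the separate, relaxed molecules of the two sides at ωB97M-V/def2-TZVP//B3LYP-D3(BJ)/def2-SVP in the gas phase. The third arrives at a 38.2 kcal/mol reaction energy in electronic energy between the separate, relaxed molecules of the two sides at ωB97X-D/def2-TZVP//B3LYP-D3(BJ)/def2-SVP in the gas phase.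

How far, then, does each barrier lie from the one at the geometry's own level? Taking the single points in the same order, in electronic energy in the gas phase, the change from B3LYP-D3(BJ)/def2-SVP to M06-2X/6-311+G(d,p)//B3LYP-D3(BJ)/def2-SVP raises the barrier, counted from the reactant at its lowest located minimum, by 4.3 kcal/mol. For the second of them, in electronic energy in the gas phase, the change from B3LYP-D3(BJ)/def2-SVP to ωB97M-V/def2-TZVP//B3LYP-D3(BJ)/def2-SVP raises the barrier, counted from the reactant at its lowest located minimum, by 4.2 kcal/mol. For the third, in electronic energy in the gas phase, the change from B3LYP-D3(BJ)/def2-SVP to ωB97X-D/def2-TZVP//B3LYP-D3(BJ)/def2-SVP raises the barrier, counted from the reactant at its lowest located minimum, by 5.6 kcal/mol.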